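`CO[C:1]1=[N:3][C@H:7](OC(C)(C)C)[CH2:9]1`

How much does it cost to cut the C9-C7 bond of this small ring?

The step as drawn runs `CO[C:1]1=[N:3][C@H:7](OC(C)(C)C)[CH2:9]1>>CO[C:1](/[N:3]=[CH:7]/OC(C)(C)C)=[CH2:9]`.

As drawn, from left to right, this step is a four-electron ring opening of a 1-azetine.

The ring on the left has four atoms: C1, N3, C7 and C9. C1 carries the methoxy group. C7 carries the tert-butoxy group and one hydrogen, and C9 is a ring methylene. The one double bond of the ring lies between C1 and N3. On the right the ring is gone, and an open chain stands in its place, with C9 as a methylene end on C1.

What has to change? C9-C7 breaks. C9-C1 rises to a double bond, N3-C7 rises to a double bond, and C1-N3 drops to a single bond. No new bond forms between atoms that were apart.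

Is there a halt on the way from ring to chain, or a single passage? The path runs in one stage.

How far does the breaking bond open? The optimised reactant has C9-C7 at 1.57 Å at the reactant end of the path, and the saddle point has C9-C7 at 2.10 Å at the transition state.

Does that cut run alone, or do the three changes of order go with it? Charges are IAO charges and bond orders are Wiberg bond orders in the IAO basis, at B3LYP-D3(BJ)/def2-SVP. The saddle point shows a C9-C7 bond order of 0.52 at the transition state, and C9-C7 stands at 47% of its change in bond order. The bonds that change order stand at a C9-C1 bond order of 1.25, an N3-C7 bond order of 1.21 and a C1-N3 bond order of 1.46.

Where on the path does this structure lie? The saddle point is central.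

What happens to the charge on the two ends of the breaking bond? The calculation places -0.32 e on C9 at the reactant end of the path and -0.44 e on C9 at the transition state. At the other end it places 0.21 e on C7 at the reactant end of the path and 0.24 e on C7 at the transition state.

How high is the climb, then? Unless something else is named, an energy here is an electronic energy at ωB97M-V/def2-TZVP on geometries from B3LYP-D3(BJ)/def2-SVP in the gas phase, and a barrier is counted from the minimum at the reactant end of the path. The calculation gives the step a barrier in electronic energy above the minimum at the reactant end of the path at ωB97M-V/def2-TZVP//B3LYP-D3(BJ)/def2-SVP in the gas phase that comes to 23.7 kcal/mol.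

Does a surrounding medium move the climb? Going from the gas phase to the SMD (solvation model based on density) continuum model of acetonitrile at B3LYP-D3(BJ)/def2-SVP, in electronic energy, raises the barrier, counted from the reactant at its lowest located minimum, by 1.3 kcal/mol. For the other continuum treatment of that solvent, going from the gas phase to a conductor-like polarizable continuum model of acetonitrile at B3LYP-D3(BJ)/def2-SVP, in electronic energy, moves the barrier, counted from the reactant at its lowest located minimum, by 0.7 kcal/mol, which counts as about the same.

Where does the open chain end up relative to the ring? The computed step has a reaction energy in electronic energy between the minima at the two ends of the path at ωB97M-V/def2-TZVP//B3LYP-D3(BJ)/def2-SVP in the gas phase that comes to -5.7 kcal/mol.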